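A student asks: how high is the barrier for this ring to move? Before any figure, we look at the drawing.

`[C@H:9]1([C:8](=O)Nc2ccc(c(F)c2)Cl)[CH2:7][CH2:3][CH2:6][N:1](/[C:2]([NH:5]CCC)=N\[H])[CH2:4]1`

The ring runs N1-C4-C9-C7-C3-C6 and back to N1, with nitrogen as its lone heteroatom. C3, C4, C6 and C7 carry hydrogens and nothing else. The step is a piperidine ring leaving its chair. The atoms that move are the ring atoms themselves, and the groups on them ride along. On N1 sits C2, a carbon that holds an imine nitrogen and also N5, which bears a propyl chain. On C9 sits C8, the carbonyl carbon of an amide, whose nitrogen leads out to a benzene ring with a chlorine and a fluorine on it. The source of both geometries and energies is the neural network potential OrbMol v2. The drawing gives us the bonds and the configuration at C9, yet it leaves the shape open. Where does C8 stand on the ring at the start? What shape does the ring reach at the end of the step? How deep is the pucker along the way? What happens at N1, and how does the ring sit about C2-N1 at the top of the path? Take the ring first. In the chair, C8 on C9 is equatorial. From the chair the ring moves to a twist-boat. The ring's puckering amplitude is 0.57 Å in the chair, 0.58 Å in the transition structure and 0.76 Å in the twist-boat. The potential mimics ωB97M-V/def2-TZVPD. Now turn to N1, the atom that ties the ring to C2. The sum of the three bond angles at N1 reads 353° in the transition structure, against about 350° in the chair and about 355° in the twist-boat. The tilt about C2-N1, counted from flat, is about 30° in the transition structure. With the shapes in hand, we can answer the student's question. The zero is the starting form, in gas-phase electronic energy, if nothing else is said. Going up from the chair costs a barrier of 10.2 kcal/mol in electronic energy and a free energy barrier of 10.3 kcal/mol at 298 K (Grimme's treatment of low modes). The barrier is that of a single initial conformer. The step ends 4.0 kcal/mol above its start in electronic energy. The free energy of the step at 298 K comes to 3.7 kcal/mol. From the twist-boat, the ring faces a barrier of 6.2 kcal/mol in electronic energy for the way back. This is the first leg of a ring inversion; the way on to the other chair was not computed.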